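The forecaster saw the drawn structures and the bonds that change, along with the level and the medium. It saw no number of the calculation: no length, no energy, no bond order. The drawing is this: `COC(=O)[C:2]1=[C:9](COC(C)=O)[CH2:4][N:1]=[N:7][CH2:3]1>>COC(=O)[C:2]([C:9](COC(C)=O)=[CH2:4])=[CH2:3].[N:1]#[N:7]`.

What can be read from it? The ring has six atoms: C2, C9, C4, N1, N7 and C3. One double bond joins C2 and C9, and another joins N1 and N7. C2 bears the methyl ester group and C9 bears an acetoxymethyl group. C3 and C4 are methylene carbons, with C3 bound to C2 and N7, and C4 bound to C9 and N1. On the product side the ring is gone. C4-N1 and C3-N7 break, and N1 and N7 leave as dinitrogen. C4-C9 and C2-C3 rise to double bonds, while C9-C2 drops to a single bond.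

The step drawn here, read from left to right, is a retro-Diels-Alder loss of dinitrogen from a 3,6-dihydropyridazine to a diene.

What would somebody with only this drawing expect? The forecaster reasoned that the products would gain a very strong nitrogen-nitrogen triple bond and a conjugated diene. It concluded that the step should release a great deal of energy. The transition state was thought to resemble the reactant, and it should come early. The forecaster judged that the two carbon-nitrogen bonds would be stretched only in part. The forecaster expected C3-N7 to be marginally longer than C4-N1 on the mistaken premise that the ester on C2 should take up the developing allylic character; breaking C3-N7 in fact leaves the ester on the middle carbon of the allyl unit, where it cannot do so. The forecaster reasoned that gentle heating should be enough to drive off dinitrogen, and that this should fix the height of the barrier.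

How far do the two bonds stretch in the calculation? The optimised ring has C4-N1 measuring 1.51 Å at the reactant end of the path. Then comes C4-N1 measuring 1.90 Å at the transition state; the forecast of 2.04 Å for C4-N1 came out 0.14 Å too long, which counts as a hit.

The other side of the ring begins with C3-N7 measuring 1.50 Å at the reactant end of the path. The saddle structure has C3-N7 measuring 1.77 Å at the transition state. The forecast of 2.08 Å for C3-N7 came out 0.31 Å too long. Side by side, C4-N1 at the transition state, 1.90 Å, is longer than C3-N7, 1.77 Å. The forecast that C3-N7 would be the longer of the two does not hold.

How high is the climb to that structure? Barriers are counted from the minimum at the reactant end of the path; unless something else is named they are given in electronic energy, in the gas phase, at B3LYP-D3(BJ)/def2-SVP. Keeping the same geometries, the triple-zeta calculation offers a barrier in electronic energy above the minimum at the reactant end of the path at ωB97X-D/def2-TZVP//B3LYP-D3(BJ)/def2-SVP in the gas phase that comes to 12.5 kcal/mol. Beside it stands a barrier in electronic energy above the minimum at the reactant end of the path at M06-2X/6-31G(d)//B3LYP-D3(BJ)/def2-SVP in the gas phase that comes to 10.5 kcal/mol. Next comes a barrier in electronic energy above the minimum at the reactant end of the path at B3LYP/6-31G(d)//B3LYP-D3(BJ)/def2-SVP in the gas phase that comes to 8.8 kcal/mol. The reference figure is a barrier in electronic energy above the minimum at the reactant end of the path at B3LYP-D3(BJ)/def2-SVP in the gas phase that comes to 8.7 kcal/mol; the blind forecast of 23.0 kcal/mol for the barrier in electronic energy above the minimum at the reactant end of the path at B3LYP-D3(BJ)/def2-SVP in the gas phase came out 14.3 kcal/mol too high.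

Where does the path end? Its far side lies at a reaction energy of -31.2 kcal/mol in electronic energy between the minima at the two ends of the path at B3LYP-D3(BJ)/def2-SVP in the gas phase. The path runs in one stage, and the saddle point between the two ends has a single imaginary frequency of 514i cm-1. Of the stretching of the two breaking bonds in the imaginary mode, C4-N1 makes up 54%, and of the stretching of the two breaking bonds in the imaginary mode, C3-N7 makes up 46%.

What has happened to the electrons at the top of the climb? By bond order is meant the Wiberg bond order in the IAO basis, by charge the IAO charge. The breaking bonds stand at a bond order of 0.53 for C4-N1 at the transition state and a bond order of 0.62 for C3-N7, and the nitrogen pair stands at a bond order of 2.38 for N7-N1. The carbon framework carries a bond order of 1.32 for C4-C9, a bond order of 1.24 for C2-C3 and a bond order of 1.45 for C9-C2.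

And the charges on the nitrogen pair? N7 carries a charge of -0.08 e on N7 at the reactant end of the path, then a charge of -0.04 e on N7 at the transition state. N1 carries a charge of -0.07 e on N1 at the reactant end of the path, then a charge of -0.03 e on N1 at the transition state.

How far along the way does this structure stand? C4-N1 has covered 43% of the way to its product bond order, and C3-N7 has covered 35% of the way to its product bond order. The two breaking bonds have made 39% of their change in bond order on average. The pair shows a synchronicity of 0.89 at the transition state. The blind forecast that the transition state would be early holds: the transition state is early. This step's reaction energy is better taken from ωB97M-V/def2-TZVP, which on the same geometries gives -36.8 kcal/mol.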